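`C(Oc1nccc([C@H](CC(O)=O)c2ccc(Cl)cc2)[c:9]1)[CH:6]=[CH2:3]`

The bond to be made is C6-C9, and no bond is drawn as broken, in `C(Oc1nccc([C@H](CC(O)=O)c2ccc(Cl)cc2)[c:9]1)[CH:6]=[CH2:3]>>C(=O)(O)C[C@H](c1ccc(Cl)cc1)c1[c:9]2c(ncc1)OC[C@@H:6]2[CH2:3]`. C3-C6 is a double bond on the left and drops to a single bond on the right. The reaction is a five-membered ring closure by an aryl radical onto an allyl group.

Which groups sit on or next to the reacting atoms? C9 is a carbon of the pyridine ring, drawn as the radical centre and bearing no hydrogen. One ring neighbour of C9 carries the allyloxy oxygen; the other carries the side chain with the chlorophenyl group and the carboxylic acid group. C6 bears one hydrogen and is bonded to C3 and to the methylene group on the oxygen. C3 is the terminal methylene carbon. On the right, C6 is a member of the new ring, and C3 is a methylene radical outside it.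

How close do C6 and C9 stand at the saddle point? The computed structure shows C6-C9 measuring 2.27 Å in the transition state, against C6-C9 at 1.53 Å in the path's last minimum.

And how long is the bond between C3 and C6 in each structure? The calculation places it with C3-C6 measuring 1.32 Å at the reactant end of the path, C3-C6 at 1.35 Å at the saddle and C3-C6 at 1.48 Å at the path's product end.

That leaves the energy of the step. Gas-phase electronic energy is meant, measured from the minimum at the start of the path. The energies and structures stem from OrbMol v2 (a neural network potential).

How high is the barrier to forming C6-C9? The computation finds a 2.6 kcal/mol barrier. The barrier rests on a single initial conformer.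

And where does the step finish? It comes out with a -30.5 kcal/mol reaction energy, between the minima at either end. The potential approximates ωB97M-V/def2-TZVPD.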